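What changes between these two structures, and how high is the barrier of the step?

Start with the groups on the reacting atoms in the reaction as drawn, `Fc1ccc([C@H:1]([CH:5]=[CH2:4])[O:7][C:3](C(Cl)(Cl)Cl)=[NH:9])cc1>>Fc1ccc(/[CH:1]=[CH:5]/[CH2:4][NH:9][C:3](C(Cl)(Cl)Cl)=[O:7])cc1`. Carbon C1 bears a para-fluorophenyl group, one hydrogen and the oxygen O7, and it is a stereocentre as drawn. Next to it stands a vinyl group, with C5 doubly bonded to the terminal methylene carbon C4. O7 leads on to C3, which carries a trichloromethyl group and is doubly bonded to N9, and N9 bears one hydrogen.

The step drawn here, read from left to right, is a [3,3]-sigmatropic rearrangement of an allylic imidate to an amide (the Overman type).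

One bond forms and one breaks: N9-C4 closes between the nitrogen and the terminal methylene carbon, and O7-C1 is lost. Within the chain of reacting atoms, C3-O7 rises to a double bond and N9-C3 drops to a single bond, while C1-C5 rises to a double bond and C5-C4 drops to a single bond. At the saddle point the reacting atoms form a ring of six atoms, in the chair shape. What is new in the product is the amide at C3, with N9 now bearing C4 and its hydrogen, and the alkene at C1, drawn trans, which carries the para-fluorophenyl group and has no stereocentre at C1.

Both barriers count from the reactant at its lowest located minimum, at B3LYP-D3(BJ)/def2-SVP in the gas phase, with geometries and harmonic frequencies of that level; in this class one molecule passes through the saddle point. To the electronic barrier is added the change in zero-point energy, the energy that a molecule's vibrations keep even at absolute zero. With zero-point energy the barrier of this step reads 23.8 kcal/mol, in electronic energy 24.8 kcal/mol: they differ by the correction, -1.0 kcal/mol. Four in five of 226 counted steps of the class show a correction from -1.7 kcal/mol to -0.9 kcal/mol, median -1.2 kcal/mol; this step's correction lies inside that range. To estimate a further step of this class, take 1.2 kcal/mol off its electronic barrier and expect to be within 0.5 kcal/mol, as for at least four in five counted steps. The rule's answer for this step is 23.6 kcal/mol, the calculated barrier 23.8 kcal/mol; they part by 0.2 kcal/mol: inside the margin. This step's electronic barrier is better taken from ωB97M-V/def2-TZVP, which on the same geometries gives 32.0 kcal/mol.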